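A: The forecaster could see the two structures, `[H]/[N:7]=[N+:3](\C(=C)CC)[CH2-:9]` and `C=C(CC)[N:3]1[NH:7][CH2:9]1`, the list of bonds that change, and the method to be used. It could see no energy, no length and no bond order.

B: What do the drawings alone give us?

A: C9 is a methylene end with a formal negative charge. N3 carries the formal positive charge and the butenyl group. N7 bears one hydrogen. C9 and N7 both hang on N3, so joining them closes a ring of three atoms. C9-N7 forms, and no bond is broken as drawn.

B: How did the forecaster get from there to a barrier?

A: The forecaster reasoned that the alkenyl group on N3 would spread the positive charge and steady the open form, but it was mistaken about the charge, which resonance cannot move from the central nitrogen into that group. It thought that the unsubstituted methylene end should be a poorly supported anion, eager to pair up. The forecaster argued that the cost would lie in turning the two ends until their lobes overlap, and that conjugation with the alkenyl group would be given up on the way. The forecaster concluded that a closure of this kind should be moderately easy.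

B: And the geometry of the saddle point?

A: The forecaster reasoned that C9 and N7 would start close, since both sit on N3. It expected a short bond in the product, and it expected the saddle point a little under midway in distance. Its guess for the look of the transition state was central.

B: Then the new bond. What separation does the calculation find?

A: The calculation gives C9-N7 measuring 1.97 Å at the transition state, and for the closed ring C9-N7 measuring 1.45 Å at the product end of the path. On that length, the blind forecast of 2.00 Å for C9-N7 at the transition state came out 0.03 Å too long, which counts as a hit.

B: How far along is the bonding there?

A: A convention is needed: bond orders are Wiberg bond orders in the IAO basis and charges are IAO charges, at B3LYP-D3(BJ)/def2-SVP. The calculation gives C9-N7 with a bond order of 0.67 at the transition state, beside C9-N3 with a bond order of 1.25 and N3-N7 with a bond order of 1.08. For the new bond, C9-N7 has covered 44% of the way to its product bond order. As for the course of the path, along the path the bonds change in one stage.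

B: And the position of the transition state?

A: The blind forecast that the transition state would be central holds: the transition state is central.

B: Do the charges at the two ends move?

A: The calculation has C9 with a charge of -0.31 e at the reactant end of the path and C9 with a charge of -0.09 e at the transition state. The nitrogen end shows N7 with a charge of -0.52 e at the reactant end of the path and N7 with a charge of -0.44 e at the transition state.

B: Now the energies. Under which convention?

A: Unless something else is named, an energy here is an electronic energy at ωB97M-V/def2-TZVP on geometries from B3LYP-D3(BJ)/def2-SVP in the gas phase, and a barrier is counted from the minimum at the reactant end of the path. Across the step the calculation gives a reaction energy of -10.1 kcal/mol in electronic energy between the minima at the two ends of the path at ωB97M-V/def2-TZVP//B3LYP-D3(BJ)/def2-SVP in the gas phase.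

B: How high is the climb?

A: The calculation gives a barrier of 35.3 kcal/mol in electronic energy above the minimum at the reactant end of the path at ωB97M-V/def2-TZVP//B3LYP-D3(BJ)/def2-SVP in the gas phase. On the barrier, the blind forecast of 12.0 kcal/mol for the barrier in electronic energy above the minimum at the reactant end of the path at ωB97M-V/def2-TZVP//B3LYP-D3(BJ)/def2-SVP in the gas phase came out 23.3 kcal/mol too low.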